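`CC(C)(C)[C:1]#[N+:3][N-:7]C.[CH2:8]=[O:6]`

Five atoms make up the ring in which the bonds change: C1, N3, N7, C8 and O6, and at the transition state of every member of this series the reacting atoms close this ring. Notes to self, starting from one drawn case, the tert-butyl member: `CC(C)(C)[C:1]#[N+:3][N-:7]C.[CH2:8]=[O:6]>>CC(C)(C)[C:1]1=[N:3][N:7](C)[CH2:8][O:6]1`.

Reading it off the labels. The reactant `C[N-:7][N+:3]#[C:1]C(C)(C)C` holds a chain of three atoms, C1, N3 and N7, with a triple bond between C1 and N3, a positive formal charge on N3 and a negative formal charge on N7, which also carries a methyl group. Its partner `[CH2:8]=[O:6]` brings C8 and O6, joined by a double bond. Two bonds form: C1-O6 and N7-C8. One end of the chain takes the oxygen, the other end takes the carbon, and the product `C[N:7]1[CH2:8][O:6][C:1](C(C)(C)C)=[N:3]1` is a closed ring. C1-N3 is drawn triple on the reactant side and double on the product side, and O6-C8 drops to a single bond. Nothing is drawn as breaking outright: the atoms of each old multiple bond stay joined inside the ring.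

What varies is the group on C1, and that group stands directly on a reacting atom. The drawings sort the members into two groups. In the tert-butyl member, C1 is attached to a saturated carbon that bears three methyl groups. In the other three, C1 is attached to a carbon of a benzene ring, and the difference lies at the ring carbon opposite the attachment to C1: the 4-methoxyphenyl member `C[N-][N+]#Cc1ccc(OC)cc1`, the 4-nitrophenyl member `C[N-][N+]#Cc1ccc([N+](=O)[O-])cc1` and the 4-fluorophenyl member `C[N-][N+]#Cc1ccc(F)cc1`. The atoms that take up the new bonds are the same throughout.

Questions to work through, one at a time. How high is the barrier for each member? What does the reaction energy do from member to member? How long are the two new bonds at the transition state? What charges sit on the atoms that receive the new bonds?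

Energies come in here, and the convention is this: what follows is electronic energy at ωB97M-V/def2-TZVP on geometries from B3LYP-D3(BJ)/def2-SVP in the gas phase wherever nothing else is named, with each barrier counted from the separated molecules. Lining up the four, in rising order of the barrier in electronic energy above the separated molecules at ωB97M-V/def2-TZVP//B3LYP-D3(BJ)/def2-SVP in the gas phase: the tert-butyl member, -3.2 kcal/mol; the 4-methoxyphenyl member, -1.9 kcal/mol, and the 4-nitrophenyl member, -1.6 kcal/mol, and the 4-fluorophenyl member, -1.1 kcal/mol, about the same. The series covers a range of 2.1 kcal/mol between the lowest and the highest value of the barrier in electronic energy above the separated molecules at ωB97M-V/def2-TZVP//B3LYP-D3(BJ)/def2-SVP in the gas phase in the series. For comparison, the geometry calculation itself spans a range of 2.1 kcal/mol between the lowest and the highest value of the barrier in electronic energy above the separated molecules at B3LYP-D3(BJ)/def2-SVP in the gas phase in the series.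

Next quantity: the reaction energy, counted across the whole step from the two molecules to the closed ring. With a saturated carbon on C1, the calculation arrives at a reaction energy of -65.8 kcal/mol in electronic energy between the separate, relaxed molecules of the two sides at ωB97M-V/def2-TZVP//B3LYP-D3(BJ)/def2-SVP in the gas phase for the tert-butyl member. Among the members with a benzene ring on C1, one entry is a reaction energy of -64.9 kcal/mol in electronic energy between the separate, relaxed molecules of the two sides at ωB97M-V/def2-TZVP//B3LYP-D3(BJ)/def2-SVP in the gas phase for the 4-methoxyphenyl member. Next to it stands a reaction energy of -66.8 kcal/mol in electronic energy between the separate, relaxed molecules of the two sides at ωB97M-V/def2-TZVP//B3LYP-D3(BJ)/def2-SVP in the gas phase for the 4-nitrophenyl member. The remaining one has a reaction energy of -65.3 kcal/mol in electronic energy between the separate, relaxed molecules of the two sides at ωB97M-V/def2-TZVP//B3LYP-D3(BJ)/def2-SVP in the gas phase for the 4-fluorophenyl member.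

Now the transition state itself, and a note on terms for everything from here on: charges are IAO charges and bond orders are Wiberg bond orders in the IAO basis, at B3LYP-D3(BJ)/def2-SVP. As for its position on the path, the transition state is early in all four members. With the saturated carbon on C1, the optimised structure has C1-O6 at 2.27 Å and N7-C8 at 2.10 Å at the transition state of the tert-butyl member. With a benzene ring on C1, there is C1-O6 at 2.25 Å and N7-C8 at 2.08 Å at the transition state of the 4-methoxyphenyl member, then C1-O6 at 2.21 Å and N7-C8 at 2.11 Å at the transition state of the 4-nitrophenyl member, then C1-O6 at 2.24 Å and N7-C8 at 2.09 Å at the transition state of the 4-fluorophenyl member.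

Last question, the charges, taken member against member. Start with N7, the atom that receives C8. The calculation places -0.24 e on N7 at the transition state of the tert-butyl member and -0.23 e on N7 at the transition state of the 4-methoxyphenyl member. Beside these stand -0.20 e on N7 at the transition state of the 4-nitrophenyl member and -0.22 e on N7 at the transition state of the 4-fluorophenyl member. Then O6, the atom that goes to C1. Here the computed values are -0.49 e on O6 at the transition state of the tert-butyl member and -0.48 e on O6 at the transition state of the 4-methoxyphenyl member. The two remaining members have -0.47 e on O6 at the transition state of the 4-nitrophenyl member and -0.48 e on O6 at the transition state of the 4-fluorophenyl member.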